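A hydrogen has to hop from a methyl group to a carbon two atoms along: that was the forecaster's first thought on seeing the structures. I write the step down before I go on: `N=[C:7]=[CH:6][CH3:9]>>[H]/N=[CH:7]\[CH:6]=[CH2:9]`. The reactant is `CC=C=N` and the product is `[H]/N=C\C=C`.

I read the drawing myself. C9-H9 breaks. C7-H9 forms. C6-C9 rises to a double bond. C7-C6 drops to a single bond. The reacting atoms H9, C9, C6 and C7 close a ring of four atoms at the saddle point. That is all the structures tell me.

Now the forecaster's reasoning. The forecaster reasoned that a ring of four is tight. It reasoned that the hydrogen could not keep good overlap with both carbons at once. The forecaster thought that no lone pair or polar partner would assist. The nitrogen was expected to help only slightly by polarising its carbon neighbour. The forecaster concluded that the barrier would be very high. On geometry, the forecaster pictured the hydrogen shared about evenly between the two carbons, and it expected both partial bonds to be stretched. It thought that the breaking bond would be a little less stretched than the forming one. The forecaster judged that the tight ring would force near-symmetric sharing, so it expected a central transition state.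

I commit to that picture and turn to the calculation. Geometry comes before energy. The saddle point shows 1.41 Å for C7-H9 and 1.53 Å for C9-H9 at the transition state. The forecaster's guess that the breaking bond would be less stretched than the forming one does not hold. For the electronic side I need a convention: the bond orders are of Wiberg's kind, in the IAO basis and the charges are IAO charges, at B3LYP-D3(BJ)/def2-SVP on the data set's geometries. The calculation gives a bond order of 0.46 for C7-H9 at the transition state and a bond order of 0.44 for C9-H9. On how far each has changed: C7-H9 has made 50% of its change in bond order, and C9-H9 has made 54% of its change in bond order. The carbon skeleton has a bond order of 1.35 for C6-C9 and a bond order of 1.53 for C7-C6. The calculation also gives a synchronicity of 0.96 at the transition state. The shared hydrogen appears as H9 with a charge of 0.10 e at the transition state.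

Next, the energies, and their convention: the level is B3LYP-D3/TZVP in the gas phase and the energies are given in electronic energy, unless something else is named; a barrier is counted from the reactant as the data set optimised it on its own. The RGD1 data set gives the energies, at B3LYP-D3/TZVP; ours, on the set's geometries, are the bond orders and charges, at B3LYP-D3(BJ)/def2-SVP; the set assigned the saddle point to this reaction with a trained classifier, and it reports no path followed from it at a DFT level. How high is the climb? The calculation gives a 77.8 kcal/mol barrier in electronic energy at B3LYP-D3/TZVP in the gas phase (above the reactant as the data set optimised it on its own). Between the two sides it gives a reaction energy of -4.5 kcal/mol in electronic energy at B3LYP-D3/TZVP in the gas phase (between the molecules of the two sides, each as the data set optimised it on its own). For the way back it gives a reverse barrier in electronic energy at B3LYP-D3/TZVP in the gas phase (above the product as the data set optimised it on its own) that comes to 82.3 kcal/mol.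

Now I go item by item. On the forming bond: the blind forecast of 1.45 Å for C7-H9 at the transition state was 0.04 Å too long, which counts as a hit. On the breaking bond: the forecast of 1.41 Å for C9-H9 was 0.12 Å too short, which counts as a hit. On the look of the saddle point: the blind forecast that the transition state would be central holds: this is a central transition state. On the barrier: the blind forecast of 67.0 kcal/mol for the barrier in electronic energy at B3LYP-D3/TZVP in the gas phase (above the reactant as the data set optimised it on its own) was 10.8 kcal/mol too low.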